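On first sight of `C[C:9]#[N+:6][S-:1].C[C:5](C)=[CH:4]c1ccoc1>>C[C:9]1=[N:6][S:1][C@H:4](c2ccoc2)[C:5]1(C)C`, the forecaster pictured a dipole adding across an alkene to close the five-membered ring of the product. The step drawn here, read from left to right, is a 1,3-dipolar cycloaddition of a nitrile sulfide to an alkene. Partner A is `C[C:9]#[N+:6][S-:1]`, which bears S1, N6 and C9, and partner B is `C[C:5](C)=[CH:4]c1ccoc1`, which bears C4 and C5. In partner A the atoms are joined in the order C9, N6, S1, with a formal positive charge on N6 and a formal negative charge on S1, and C9 carries one methyl group. In partner B, C5 bears two methyl groups, while C4 bears one hydrogen and the furan ring. Each new bond joins one end of partner A to one end of partner B. The drawn product shows these two new bonds as C9-C5 and S1-C4. In the same step C5-C4 drops to a single bond, and the triple bond between C9 and N6 is drawn as a double bond in the ring. The methyl group on C9 and the furan ring on C4 stay in place as substituents.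

The forecaster reasoned that the two methyl groups make C5 the carbon best able to tolerate positive charge. It reasoned that the furan ring is a mild donor and that C4 is the more nucleophilic end of the alkene. The forecaster judged S1 the nucleophilic end of the dipole and C9 its electrophilic end. The drawn product joins S1 to C4 and C9 to C5. The forecaster concluded that charge complementarity would favour this pairing only imperfectly. It expected the approach of C9 to a carbon flanked by two methyl groups to be costly. The forecaster inferred that the C9-C5 contact would be the less developed of the two forming bonds at the transition state. It argued that sulfur forms long bonds and that even an advanced S1-C4 contact would be long in absolute terms. From these two arguments the forecaster guessed a length for each contact, with C9-C5 the longer one. The forecaster assumed a strongly exothermic step because the dipole is a high-energy species. It concluded that the transition state would come early, with both forming bonds distant from their final lengths. It expected the alkene to stay largely planar at that point. The forecaster expected the two methyl groups on C5 and the mismatched polarity to raise the barrier above that of a plain terminal alkene. It guessed one figure for that barrier.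

The calculation locates the saddle point with a single imaginary frequency of 382i cm-1. Of the stretching of the two forming bonds in the imaginary mode, C9-C5 makes up 86%. Along the path the bonds change in one stage. The carbon-carbon contact is the natural place to begin the geometry. The optimised structure places C9-C5 at 2.24 Å at the transition state. The forecast of 2.45 Å for C9-C5 is 0.21 Å longer than the calculated value. At the sulfur end of the dipole, the same structure has S1-C4 at 2.81 Å. The forecast of 2.35 Å for S1-C4 is 0.46 Å shorter than the calculated value. The closed ring has C9-C5 at 1.54 Å at the product end of the path and S1-C4 at 1.86 Å.

The bond orders are of Wiberg's kind, in the IAO basis and the charges are IAO charges, at B3LYP-D3(BJ)/def2-SVP. By that measure the saddle point carries a bond order of 0.29 for C9-C5 at the transition state and a bond order of 0.23 for S1-C4. For the two bonds already present in the partners, it shows a bond order of 2.16 for C9-N6 and a bond order of 1.52 for C5-C4. How far have the forming bonds come? C9-C5 has covered 30% of the way to its product bond order, and S1-C4 has covered 24% of the way to its product bond order. By this measure, the forecast that C9-C5 would be the less developed of the two does not hold. On average the two forming bonds stand at 27% of their change in bond order. The blind forecast that the transition state would be early holds: this is an early transition state.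

The frontier orbitals of the separate partners offer a view of the electronic side, and there the gap from the HOMO of partner A to the LUMO of partner B at B3LYP-D3(BJ)/def2-SVP, 5.4 eV, and the gap from the HOMO of partner B to the LUMO of partner A at B3LYP-D3(BJ)/def2-SVP, 5.5 eV, are about the same. The energies come next. Barriers are counted from the separated molecules; unless something else is named they are given in electronic energy, in the gas phase, at ωB97X-D/def2-TZVP//B3LYP-D3(BJ)/def2-SVP. Over the whole step the calculation arrives at a -43.7 kcal/mol reaction energy in electronic energy between the separate, relaxed molecules of the two sides at ωB97X-D/def2-TZVP//B3LYP-D3(BJ)/def2-SVP in the gas phase. The barrier can be split into what each partner pays to distort and what the two distorted partners regain in their interaction. The 15.9 kcal/mol of electronic energy to distort partner A, the 10.4 kcal/mol of electronic energy to distort partner B and the electronic interaction energy of -17.1 kcal/mol between them add up to the barrier of 9.2 kcal/mol in electronic energy above the separated molecules at B3LYP-D3(BJ)/def2-SVP in the gas phase. The height of the barrier also depends on the electronic method applied to the fixed geometries. With the saddle point and the minima on both sides kept as optimised at B3LYP-D3(BJ)/def2-SVP, the barrier in electronic energy above the separated molecules in the gas phase comes to 9.2 kcal/mol at B3LYP-D3(BJ)/def2-SVP, 11.7 kcal/mol at B3LYP-D3(BJ)/def2-TZVP, 16.1 kcal/mol at M06-2X/def2-TZVP, 14.9 kcal/mol at ωB97X-D/6-311+G(d,p) and 16.4 kcal/mol at ωB97X-D/def2-TZVP. The blind forecast of 12.0 kcal/mol for the barrier in electronic energy above the separated molecules at ωB97X-D/def2-TZVP//B3LYP-D3(BJ)/def2-SVP in the gas phase lies 4.4 kcal/mol under the calculated value.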